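In `CC(C)(C)[S@:3](=[O:5])[S:1][CH2:4]c1ccoc1>>CC(C)(C)[S:3][OH:5].c1cc([CH:4]=[S:1])co1`, the drawing names three changes: H4-O5 forms, H4-C4 breaks and S1-S3 breaks. What else does the drawing demand? C4-S1 rises to a double bond, S3-O5 drops to a single bond, and the one molecule on the left ends as two, `CC(C)(C)[S:3][OH:5]` and `[S:1]=[CH:4]c1ccoc1`. The step drawn here, read from left to right, is a syn elimination of a thiosulfinate over five centres, giving a thiocarbonyl compound and a sulfenic acid. At the saddle point the reacting atoms form a ring of five atoms: H4, O5, S3, S1 and C4.

A sceptic asks next where that saddle point comes from. It was located, along with the minima on both sides, by optimisation at B3LYP-D3(BJ)/def2-SVP, and every other level named below is a single point on those geometries. Two questions are open. How high is the barrier, and how far does its number differ from one level to another? And what is the reaction energy between the two sides at each level?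

Energies are given in electronic energy at B3LYP-D3(BJ)/def2-SVP in the gas phase and a barrier is counted from the reactant at its lowest located minimum, unless something else is named. For the barrier, the calculation starts from a barrier that comes to 16.0 kcal/mol above the reactant at its lowest located minimum, in electronic energy at B3LYP-D3(BJ)/def2-SVP in the gas phase. Is that number safe from a change of basis set? The single points return a barrier that comes to 19.8 kcal/mol above the reactant at its lowest located minimum, in electronic energy at B3LYP-D3(BJ)/6-31G(d)//B3LYP-D3(BJ)/def2-SVP in the gas phase. And what happens with a change of functional on the original basis set? Here the answer is a barrier that comes to 18.9 kcal/mol above the reactant at its lowest located minimum, in electronic energy at ωB97X-D/def2-SVP//B3LYP-D3(BJ)/def2-SVP in the gas phase. One level remains to be asked, with another functional and another basis set at once, and it yields a barrier that comes to 25.2 kcal/mol above the reactant at its lowest located minimum, in electronic energy at M06-2X/def2-TZVP//B3LYP-D3(BJ)/def2-SVP in the gas phase.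

The two sides deserve the same scrutiny, level by level. The starting figure is a 12.7 kcal/mol reaction energy between the separate, relaxed molecules of the two sides, in electronic energy at B3LYP-D3(BJ)/def2-SVP in the gas phase. Next comes a 13.5 kcal/mol reaction energy between the separate, relaxed molecules of the two sides, in electronic energy at B3LYP-D3(BJ)/6-31G(d)//B3LYP-D3(BJ)/def2-SVP in the gas phase. Then stands a 10.0 kcal/mol reaction energy between the separate, relaxed molecules of the two sides, in electronic energy at ωB97X-D/def2-SVP//B3LYP-D3(BJ)/def2-SVP in the gas phase. The remaining single point leaves a 16.0 kcal/mol reaction energy between the separate, relaxed molecules of the two sides, in electronic energy at M06-2X/def2-TZVP//B3LYP-D3(BJ)/def2-SVP in the gas phase.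

What, then, separates each barrier from the one at the level of the geometry? Taking the levels in the same order, in electronic energy in the gas phase, the change from B3LYP-D3(BJ)/def2-SVP to B3LYP-D3(BJ)/6-31G(d)//B3LYP-D3(BJ)/def2-SVP raises the barrier, counted from the reactant at its lowest located minimum, by 3.8 kcal/mol. For the next single point, in electronic energy in the gas phase, the change from B3LYP-D3(BJ)/def2-SVP to ωB97X-D/def2-SVP//B3LYP-D3(BJ)/def2-SVP raises the barrier, counted from the reactant at its lowest located minimum, by 2.9 kcal/mol. And for the remaining one, in electronic energy in the gas phase, the change from B3LYP-D3(BJ)/def2-SVP to M06-2X/def2-TZVP//B3LYP-D3(BJ)/def2-SVP raises the barrier, counted from the reactant at its lowest located minimum, by 9.2 kcal/mol.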